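How can one saddle point carry several barriers, and which of them is "the barrier"?

Let us begin with a concrete step and read its structures before any energy: `C[C:4](=[O:6])[N:5](c1cccc(Cl)c1)[SiH3:8]>>C/[C:4]([O:6][SiH3:8])=[N:5]\c1cccc(Cl)c1`. On the left of the arrow, N5 carries three groups: the silyl group, a benzene ring bearing a chlorine atom, and the carbonyl carbon C4. C4 in turn holds a methyl group and is double-bonded to O6. So the silyl group sits on nitrogen, with the carbonyl oxygen two bonds away from that nitrogen. On the right, the silyl group stands on O6, while N5 keeps its ring and C4 keeps its methyl group. Comparing the drawings, Si8-O6 forms and Si8-N5 breaks. N5-C4 rises to a double bond, and C4-O6 drops to a single bond.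

The step drawn here, read from left to right, is a 1,3-shift of a silyl group from nitrogen to oxygen.

Three questions are open now. How high is the saddle point above the reactant? Does that height change with the kind of energy we quote? And what happens to it with another level of theory or another medium?

We need a reference point for all of this. What follows is electronic energy at ωB97M-V/def2-TZVP on geometries from B3LYP-D3(BJ)/def2-SVP in the gas phase wherever nothing else is named, with each barrier counted from the reactant at its lowest located minimum. On that footing, the step has a 10.5 kcal/mol barrier in electronic energy above the reactant at its lowest located minimum at ωB97M-V/def2-TZVP//B3LYP-D3(BJ)/def2-SVP in the gas phase.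

Now take the kinds of energy one at a time. The next entry is a 10.5 kcal/mol barrier in electronic energy with zero-point energy above the reactant at its lowest located minimum at ωB97M-V/def2-TZVP//B3LYP-D3(BJ)/def2-SVP in the gas phase. As a shift, going from electronic energy to electronic energy with zero-point energy at B3LYP-D3(BJ)/def2-SVP in the gas phase moves the barrier, counted from the reactant at its lowest located minimum, by 0.0 kcal/mol, which counts as about the same.

The enthalpy of activation is the enthalpy difference between saddle point and reactant, meaning the electronic energy difference corrected for zero-point energy and for the thermal energy of the molecule.

For this quantity the step has a 10.0 kcal/mol barrier in enthalpy above the reactant at its lowest located minimum at ωB97M-V/def2-TZVP//B3LYP-D3(BJ)/def2-SVP in the gas phase. As a shift, going from electronic energy to enthalpy at B3LYP-D3(BJ)/def2-SVP in the gas phase moves the barrier, counted from the reactant at its lowest located minimum, by 0.5 kcal/mol, which counts as about the same.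

Free energy comes next, and here the step has a 12.3 kcal/mol barrier in free energy (harmonic, 1 atm) above the reactant at its lowest located minimum at ωB97M-V/def2-TZVP//B3LYP-D3(BJ)/def2-SVP in the gas phase. As a shift, going from electronic energy to free energy (harmonic, 1 atm) at B3LYP-D3(BJ)/def2-SVP in the gas phase raises the barrier, counted from the reactant at its lowest located minimum, by 1.8 kcal/mol. A different treatment of the low modes gives an 11.5 kcal/mol barrier in free energy (low modes after Grimme, 1 atm) above the reactant at its lowest located minimum at ωB97M-V/def2-TZVP//B3LYP-D3(BJ)/def2-SVP in the gas phase. Changing the standard state leaves us with a 12.3 kcal/mol barrier in free energy (harmonic, 1 M) above the reactant at its lowest located minimum at ωB97M-V/def2-TZVP//B3LYP-D3(BJ)/def2-SVP in the gas phase and an 11.5 kcal/mol barrier in free energy (low modes after Grimme, 1 M) above the reactant at its lowest located minimum at ωB97M-V/def2-TZVP//B3LYP-D3(BJ)/def2-SVP in the gas phase.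

What about the method itself, with the structures held fixed? On the geometries optimised at B3LYP-D3(BJ)/def2-SVP, the saddle point's and those of the minima on both sides, the barrier in electronic energy above the reactant at its lowest located minimum in the gas phase comes to 12.1 kcal/mol at B3LYP-D3(BJ)/def2-SVP, 11.0 kcal/mol at M06-2X/def2-TZVP, 13.9 kcal/mol at ωB97X-D/6-311+G(d,p) and 10.5 kcal/mol at ωB97M-V/def2-TZVP. Set against the level that supplied the geometries, going from B3LYP-D3(BJ)/def2-SVP to ωB97X-D/6-311+G(d,p)//B3LYP-D3(BJ)/def2-SVP, in electronic energy in the gas phase, raises the barrier, counted from the reactant at its lowest located minimum, by 1.8 kcal/mol.

The last question is the medium. Take acetonitrile to begin with: going from the gas phase to a conductor-like polarizable continuum model of acetonitrile at B3LYP-D3(BJ)/def2-SVP, in electronic energy, moves the barrier, counted from the reactant at its lowest located minimum, by 0.3 kcal/mol, which counts as about the same. Next, going from the gas phase to the SMD (solvation model based on density) continuum model of acetonitrile at B3LYP-D3(BJ)/def2-SVP, in electronic energy, moves the barrier, counted from the reactant at its lowest located minimum, by 0.5 kcal/mol, which counts as about the same. Turning to toluene, going from the gas phase to a conductor-like polarizable continuum model of toluene at B3LYP-D3(BJ)/def2-SVP, in electronic energy, moves the barrier, counted from the reactant at its lowest located minimum, by 0.2 kcal/mol, which counts as about the same. Then, going from the gas phase to the SMD (solvation model based on density) continuum model of toluene at B3LYP-D3(BJ)/def2-SVP, in electronic energy, moves the barrier, counted from the reactant at its lowest located minimum, by 0.2 kcal/mol, which counts as about the same.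

And where does the step lead?

The path has a reaction energy of 2.3 kcal/mol in electronic energy between the minima at the two ends of the path at B3LYP-D3(BJ)/def2-SVP in the gas phase.

The step shows a reaction energy of 0.9 kcal/mol in electronic energy between the minima at the two ends of the path at ωB97M-V/def2-TZVP//B3LYP-D3(BJ)/def2-SVP in the gas phase.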